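`CN(C)[C@@H]1[C@@H](C#N)[C@H:5]2[C:1](=O)[O:2][C@@H:4]1[CH:3]=[CH:7]2`

C5-C1 and C4-O2 are the two bonds that have to break in `CN(C)[C@@H]1[C@@H](C#N)[C@H:5]2[C:1](=O)[O:2][C@@H:4]1[CH:3]=[CH:7]2>>O=[C:1]=[O:2].CN(C)[C@@H]1[C@@H](C#N)[CH:5]=[CH:7][CH:3]=[CH:4]1`. The step drawn here, read from left to right, is a retro-Diels-Alder loss of carbon dioxide from the bicyclic adduct of a 2-pyrone and an alkene.

What is the reactant? C5 and C4 are its two bridgehead carbons, each with one hydrogen. Three bridges of two atoms join them: C1 and O2 of the ring ester, C3 and C7 with their double bond, and a pair of saturated carbons. In this third bridge, the carbon bearing the cyano group is bonded to C5, and the carbon bearing the dimethylamino group is bonded to C4.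

What becomes of the ester bridge? C1 is the carbonyl carbon, bonded to C5 and to O2, and O2 is bonded to C4. This bridge leaves as carbon dioxide, `O=[C:1]=[O:2]`, in which C1 keeps its carbonyl oxygen and O2-C1 rises to a double bond.

What is new in the carbon ring? C5-C7 rises to a double bond, and C3-C4 rises to a double bond. C7-C3, the double bond of the reactant, drops to a single bond.

What is the second product? It is `CN(C)[C@H]1C=CC=C[C@@H]1C#N`, a ring of six carbons with two saturated neighbours, one bearing the cyano group and the other the dimethylamino group.

The comparison is of electronic energies in the gas phase; the two levels differ in how the energy is computed, not in the structures: the geometries are those of B3LYP-D3(BJ)/def2-SVP; each reaction energy is taken between the separate, relaxed molecules of the two sides.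

At B3LYP-D3(BJ)/def2-SVP this step's reaction energy is -4.7 kcal/mol; at ωB97M-V/def2-TZVP it is -3.7 kcal/mol; the shift is +1.0 kcal/mol.

Among the 384 steps counted for this class, the shift has a median of +1.5 kcal/mol, eight of ten from +0.7 kcal/mol to +2.7 kcal/mol; this step, one of those counted, lies inside that span.

On a further step of the class, its reaction energy at B3LYP-D3(BJ)/def2-SVP plus 1.5 kcal/mol stands for the one at ωB97M-V/def2-TZVP, with a margin of 1.2 kcal/mol (how far that span reaches from its median); that margin is on the change of level alone.

Worked on this step, -4.7 kcal/mol plus 1.5 kcal/mol makes -3.2 kcal/mol; the value computed at ωB97M-V/def2-TZVP is -3.7 kcal/mol, 0.5 kcal/mol away, inside the margin.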